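`C1COC(/[CH:6]=[S+:9]/[O-:2])O1.CC(C)(C)[C:7]#[CH:3]`

Look first at what hangs on the reacting atoms. In the sulfur partner, C6 carries one hydrogen and a saturated ring with two oxygens in it, attached through the carbon that sits between those two oxygens. C6 is double-bonded to S9, and S9 holds O2, with a formal plus on S9 and a formal minus on O2. In the alkyne, C7 carries a tert-butyl group and C3 carries one hydrogen.

Drawn out, the reaction is `C1COC(/[CH:6]=[S+:9]/[O-:2])O1.CC(C)(C)[C:7]#[CH:3]>>CC(C)(C)[C:7]1=[CH:3][C@@H:6](C2OCCO2)[S:9][O:2]1`. The step drawn here, read from left to right, is a 1,3-dipolar cycloaddition of a sulfine (a thiocarbonyl oxide) to an alkyne.

Two bonds form. C6-C3 joins the sulfine carbon to the alkyne carbon with the hydrogen, and O2-C7 joins the oxygen to the alkyne carbon with the tert-butyl group. A new ring closes through C6, C3, C7, O2 and S9. C6-S9 drops to a single bond, and C3-C7 is drawn as a double bond in the product. C6 ends up as a ring carbon with four different groups on it.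

Three things are open for anyone holding these structures: where the transition state lies, how high it is, and how the two new bonds share the change between them.

For the numbers, the level is B3LYP-D3(BJ)/def2-SVP in the gas phase and the energies are given in electronic energy, unless something else is named; a barrier is counted from the complex of the two partners. For the bonds, bond orders are Wiberg bond orders in the IAO basis and charges are IAO charges.

Take C6-C3 and O2-C7 on the computed path: at 1% of the stretch of the path in which the bonds change the electronic energy at B3LYP-D3(BJ)/def2-SVP in the gas phase is 8.8 kcal/mol above the complex of the two partners, with C6-C3 at 2.55 Å (bond order 0.07), O2-C7 at 2.73 Å (0.05).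

Where does the transition state lie? The transition state lies at 34% of the stretch of the path in which the bonds change. Judged by how far the bond changes have come, the transition state is early.

How high is the climb to it? The calculation puts it at a barrier of 16.7 kcal/mol in electronic energy above the complex of the two partners at B3LYP-D3(BJ)/def2-SVP in the gas phase. Beside it stands a barrier of 24.4 kcal/mol in electronic energy above the complex of the two partners at ωB97M-V/def2-TZVP//B3LYP-D3(BJ)/def2-SVP in the gas phase. The path runs in one stage.

Do C6-C3 and O2-C7 change together or one after the other? Along the path C6-C3 changes before O2-C7.

Where along the way does each of them reach its midpoint? C6-C3 is half changed at 39% of the stretch of the path in which the bonds change, and O2-C7 is half changed at 60% of that stretch.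

Now read C6-C3 and O2-C7 once more: at 76% of the stretch of the path in which the bonds change the electronic energy at B3LYP-D3(BJ)/def2-SVP in the gas phase is 15.1 kcal/mol below the complex of the two partners, with C6-C3 at 1.58 Å (bond order 0.95), O2-C7 at 1.86 Å (0.73).

At 76% of that stretch the path is not yet at its end: the energy there lies 46.7 kcal/mol above the minimum at the product end of the path. The step has a reaction energy in electronic energy between the minima at the two ends of the path at B3LYP-D3(BJ)/def2-SVP in the gas phase that comes to -61.8 kcal/mol. The def2-SVP basis is too small for the bonds of oxidised sulfur. On the same geometries the more reliable ωB97M-V/def2-TZVP gives this step a reaction energy of -52.9 kcal/mol.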